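Let us put the ring on the board and read it as drawn. The reactant `O=[C:3]1[NH:9][CH2:8]C[CH2:7]1` is a five-membered ring holding an amide. C3 is the carbonyl carbon, and it is bonded to N9 on one side and to C7 on the other. C7 is a methylene carbon and carries H7. N9 carries its own hydrogen and is bonded to C8, a second methylene carbon, which carries H8. One further methylene carbon joins C7 and C8 and closes the ring.

What has to happen is written in `O=[C:3]1[NH:9][CH2:8]C[CH2:7]1>>[H][H].[O-][C:3]1=[CH:7]C[CH:8]=[NH+:9]1`. C7-H7 breaks and C8-H8 breaks. H7-H8 forms, and the two hydrogens leave as `[H][H]`. The ring that stays is `[O-][C:3]1=[CH:7]C[CH:8]=[NH+:9]1`, drawn with a negative formal charge on oxygen and a positive one on N9. In the drawing C8-N9 rises to a double bond, the bond from C3 to oxygen drops to a single bond, and C3-C7 rises to a double bond. The reacting atoms C7, H7, H8 and C8, with the methylene carbon between C7 and C8, give the transition state a ring of five atoms.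

What would one expect with no computer at hand? The forecaster reasoned that a product with separated charges should lie very high in the gas phase. It reasoned that the transition state should therefore come late. The forecaster thought the two hydrogens unequal, with H7 expected to leave as a proton and H8 expected to leave as a hydride pushed out by the lone pair on nitrogen. It reasoned that the hydridic end should move first, so that C8-H8 would change before H7-H8. The forecaster pictured a path in two stages through a single saddle. It expected a very high barrier, since both bonds to hydrogen would have to be almost gone at the top.

Now we walk the path. Two conventions before any number: barriers are counted from the minimum at the reactant end of the path; unless something else is named they are given in electronic energy, in the gas phase, at B3LYP-D3(BJ)/def2-SVP. Also, the bond orders are of Wiberg's kind, in the IAO basis and the charges are IAO charges.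

We look at the three bonds to hydrogen on the way up the hill. The calculation finds that 26% into the stretch of the path in which the bonds change, the electronic energy at B3LYP-D3(BJ)/def2-SVP in the gas phase stands at 68.9 kcal/mol above the minimum at the reactant end of the path; H7-H8 is 1.17 Å long (bond order 0.24), C8-H8 is 1.50 Å long (0.63), C7-H7 is 1.44 Å long (0.64).

Next we ask where the two hydrogens stand at the top. There, 52% into that stretch the energy stands at 80.5 kcal/mol; H7-H8 is 0.90 Å long (bond order 0.63), C8-H8 is 1.80 Å long (0.26), C7-H7 is 1.72 Å long (0.28). As for the place of the saddle, the transition state comes at 52% of the stretch of the path in which the bonds change. On its position: the blind forecast that the transition state would be late holds: judged by how far the bond changes have come, the transition state is late.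

How high is the top? The calculation gives an 80.5 kcal/mol barrier in electronic energy above the minimum at the reactant end of the path at B3LYP-D3(BJ)/def2-SVP in the gas phase. On the same geometry it gives an 85.6 kcal/mol barrier in electronic energy above the minimum at the reactant end of the path at ωB97M-V/def2-TZVP//B3LYP-D3(BJ)/def2-SVP in the gas phase. On the height: the blind forecast of 75.0 kcal/mol for the barrier in electronic energy above the minimum at the reactant end of the path at B3LYP-D3(BJ)/def2-SVP in the gas phase came out 5.5 kcal/mol too low.

Do the two carbon-hydrogen bonds go one by one? According to the calculation, along the path C8-H8 and C7-H7 change together. Likewise, along the path C7-H7 and H7-H8 change together. On the sequence: the blind forecast that C8-H8 would change before H7-H8 along the path has the numbers leaning for it: the bond orders put C8-H8 ahead, though not by enough on every measure for a firm call. On the shape of the path: the forecast that the path would run in two stages does not hold: the path has a single stage.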